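A: On the left of `COc1cccc([C:5]2=[CH:1][C@H:4]([SiH3:3])[CH:7]=[CH:8]2)c1>>COc1cccc([C:5]2=[CH:8][C@@H:7]([SiH3:3])[CH:4]=[CH:1]2)c1` the silyl group sits on C4, which also carries one hydrogen and is joined to C1 and C7. The methoxyphenyl group stands on C5, which is joined to C1 and C8.

B: So the ring has five atoms and two drawn double bonds. Which bonds must change?

A: Si3-C7 forms and Si3-C4 breaks. C7-C8 drops to a single bond, as does C5-C1; C4-C1 rises to a double bond, as does C8-C5. The step drawn here, read from left to right, is a [1,5]-sigmatropic shift of a silyl group around a cyclopentadiene ring.

B: What would one expect from the structures alone?

A: The forecaster reasoned that no intermediate was possible. It expected one smooth stage, with silicon bridging C4 and C7 at the transition state.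

B: And the height of the climb?

A: The forecaster thought of silicon as a large, soft, polarizable atom with a long bond to carbon. It reasoned that low-lying orbitals on silicon would stabilise a bridged arrangement over the ring. It expected the shift to come easily. The forecaster argued that the aryl group on C5 would only slightly perturb the ring.

B: And the position of that transition state?

A: The forecaster judged the two ends of the path to be nearly equal in energy. It reasoned that the transition state should therefore lie midway. It expected the two silicon bonds to change in step, with neither leading.

B: Now the calculation. What does it rest on?

A: The level is B3LYP-D3(BJ)/def2-SVP in the gas phase and the energies are given in electronic energy, unless something else is named; a barrier is counted from the minimum at the reactant end of the path. By bond order is meant the Wiberg bond order in the IAO basis.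

B: Where does the transition state lie?

A: The transition state comes at 50% of the stretch of the path in which the bonds change. The bonds to look at are Si3-C7 and Si3-C4: at 50% of the stretch of the path in which the bonds change the electronic energy at B3LYP-D3(BJ)/def2-SVP in the gas phase is 14.4 kcal/mol above the minimum at the reactant end of the path, with Si3-C7 at 2.16 Å (bond order 0.43), Si3-C4 at 2.16 Å (0.43). The blind forecast that the transition state would be central holds: judged by how far the bond changes have come, the transition state is central.

B: How high is that barrier?

A: The calculation gives a 14.4 kcal/mol barrier in electronic energy above the minimum at the reactant end of the path at B3LYP-D3(BJ)/def2-SVP in the gas phase. Beside it stands a 12.9 kcal/mol barrier in electronic energy above the minimum at the reactant end of the path at ωB97M-V/def2-TZVP//B3LYP-D3(BJ)/def2-SVP in the gas phase. The blind forecast of 15.0 kcal/mol for the barrier in electronic energy above the minimum at the reactant end of the path at B3LYP-D3(BJ)/def2-SVP in the gas phase came out 0.6 kcal/mol too high, which counts as a hit.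

B: Now the sequence of the two silicon bonds.

A: The blind forecast that the two bonds would change together along the path is left without a verdict here.

B: And the shape of the path?

A: The forecast that the path would run in one stage holds: the path runs in one stage.

B: Which atoms are left to watch on the far side?

A: Silicon at C7 and C4 once more: at 99% of the stretch of the path in which the bonds change the electronic energy at B3LYP-D3(BJ)/def2-SVP in the gas phase is 2.5 kcal/mol above the minimum at the reactant end of the path, with Si3-C7 at 1.94 Å (bond order 0.78), Si3-C4 at 2.58 Å (0.07). At 99% of that stretch the path is not yet at its end: the energy there lies 2.5 kcal/mol above the minimum at the product end of the path. The calculation finds a 0.0 kcal/mol reaction energy in electronic energy between the minima at the two ends of the path at B3LYP-D3(BJ)/def2-SVP in the gas phase.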